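`O=C1N(C[C:3](=[O:8])[N:10]2[CH2:1][CH2:9][CH2:5][C:7]([c:2]3ccccc3)([c:6]3ccccc3)[CH2:4]2)CCCC1(c1ccccc1)c1ccccc1`

What stays the same on both sides of this step: the lactam ring with its own pair of phenyl rings, the methylene linker leaving the lactam nitrogen, the carbonyl at C3 with O8, and the pair of phenyl rings on C7. Here is the whole molecule: `O=C1N(C[C:3](=[O:8])[N:10]2[CH2:1][CH2:9][CH2:5][C:7]([c:2]3ccccc3)([c:6]3ccccc3)[CH2:4]2)CCCC1(c1ccccc1)c1ccccc1`

No bond forms or breaks: this is a piperidine ring passing out of its chair.

Let me trace that ring by hand: C1-C9-C5-C7-C4-N10, and then N10 bonds back to C1.

The energies and coordinates rest on OrbMol v2, which is a neural network potential.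

The ring holds a single nitrogen, N10, and the rest are carbons. C4 is the lone methylene between C7 and N10, while C1, C9 and C5 form the chain round the other side. C7 is the quaternary corner, carrying both phenyl rings, bonded through C2 and C6. N10 is an amide nitrogen: it carries C3, with O8 on C3, and C3 leads through the linker to the lactam. That lactam ring hangs at the far end of the chain and sits outside the moving part, a passenger in this step.

The drawing leaves a few things open. Which phenyl on C7 sits axial at the start, and which equatorial? The chair is the one in which C6 on C7 is axial and C2 on C7 is equatorial. The path starts from this chair, which need not be the lower one. What shapes sit at the two ends of the step? The two minima are a chair and a twist-boat. How deep is the pucker along the way? The ring's puckering amplitude is 0.57 Å in the chair, 0.57 Å in the transition structure and 0.74 Å in the twist-boat. Does the amide unit stay flat while the ring moves? The departure from flat about C3-N10 is about 5° at the transition state.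

The potential was built to copy ωB97M-V with def2-TZVPD.

Now the energies, read along the same path, from the chair through the transition state to the twist-boat.

Counting starts at the starting form, with gas-phase electronic energy.

The ring meets a barrier of 6.8 kcal/mol.

The path began from a single starting conformer.

The second minimum sits 3.6 kcal/mol above the first. The twist-boat needs 3.2 kcal/mol for the reverse step.

Other ways out of this chair, and the other chair, were not computed.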